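Can you walk me through what happens when these two molecules react?

Gladly. We begin at the reactant end of the path, with the step as drawn: `[CH:8]#[N+:1][O-:2].O=C1C=CC(=O)[CH:4]=[C:6]1Cl>>O=C1C=CC(=O)[C@@H:4]2[O:2][N:1]=[CH:8][C@:6]12Cl`

The step drawn here, read from left to right, is a 1,3-dipolar cycloaddition of a nitrile oxide to an alkene.

Read the left side atom by atom. In the small molecule, C8 carries one hydrogen and is joined to N1 by a triple bond; N1 bears the positive charge and O2, bonded to N1, the negative one. The second molecule is a ring of six carbons with two carbonyl groups opposite each other. C4 and C6 are joined by a double bond in that ring; C4 holds a hydrogen, C6 holds a chlorine, and each of the two stands next to a carbonyl carbon.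

Now compare the right side. Two bonds form: C8-C6 and O2-C4. C6-C4 drops to a single bond, and C8-N1, a triple bond on the left, is a double bond on the right. The chlorine stays on C6 and the hydrogen on C4. The product has a new ring of five atoms, fused to the old ring of six. Going round it from C8 one meets N1, O2, C4 and C6.

Two conventions come in here. Energies are given in electronic energy at B3LYP-D3(BJ)/def2-SVP in the gas phase and a barrier is counted from the complex of the two partners, unless something else is named. By bond order is meant the Wiberg bond order in the IAO basis.

Look now at the pairs that join, C8 with C6 and O2 with C4. At 3% of the stretch of the path in which the bonds change, the electronic energy at B3LYP-D3(BJ)/def2-SVP in the gas phase is 8.4 kcal/mol above the complex of the two partners, with C8-C6 at 2.54 Å (bond order 0.06), O2-C4 at 2.53 Å (0.06).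

Where does the transition state lie? The transition state is reached at 36% of the stretch of the path in which the bonds change.

How high is the barrier there? The calculation gives a barrier of 17.3 kcal/mol in electronic energy above the complex of the two partners at B3LYP-D3(BJ)/def2-SVP in the gas phase. Beside it stands a barrier of 19.8 kcal/mol in electronic energy above the complex of the two partners at ωB97M-V/def2-TZVP//B3LYP-D3(BJ)/def2-SVP in the gas phase.

Is that transition state early or late? Early or late is judged here by the bond orders: on average the two forming bonds have come 32% of their way at the transition state (early under 40%, late over 60%), which makes it early; the place on the way, in per cent of the stretch, is a second measure. Along the path the bonds change in one stage.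

Turn again to C8-C6 and O2-C4. At 99% of the stretch of the path in which the bonds change, the electronic energy at B3LYP-D3(BJ)/def2-SVP in the gas phase is 18.3 kcal/mol below the complex of the two partners, with C8-C6 at 1.52 Å (bond order 0.96), O2-C4 at 1.60 Å (0.83). At 99% of that stretch the path is not yet at its end: the energy there lies 4.5 kcal/mol above the minimum at the product end of the path. Overall, the calculation finds a reaction energy of -22.8 kcal/mol in electronic energy between the minima at the two ends of the path at B3LYP-D3(BJ)/def2-SVP in the gas phase. With the geometries unchanged, a better level, ωB97M-V/def2-TZVP, gives this step a reaction energy of -31.3 kcal/mol.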